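Let us put on the board what the forecaster had in front of it and what it lacked. It had the structures, the bonds that change and the kind of calculation asked for, and it saw none of the calculation's numbers. Here is the step: `[CH:8](=[CH2:7])[CH2:10][O:5][c:4]1[cH:9][c:3](c2c(C)c(oc2c1C(N)=O)C(N(Cc1ccccc1)C)=O)OC>>[C:4]1(=[O:5])[C@H:9]([CH2:7][CH:8]=[CH2:10])[C:3](=c2c(oc(C(=O)N(C)Cc3ccccc3)c2C)=C1C(N)=O)OC`. In kind, the step is a Claisen rearrangement of an allyl aryl ether.

We read the drawing together. The allyl group hangs on O5, and O5 sits on C4 of the six-membered benzenoid ring. C9, next to C4, carries a hydrogen in the reactant. C3, on the other side of C9, bears a methoxy group, and the carboxamide group stands on the ring carbon at the other side of C4. Between the two drawings C10-O5 breaks and C7-C9 forms. O5-C4 becomes double, C8-C10 becomes a double bond, and C7-C8 becomes a single bond.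

The forecaster assumed that the barrier of a plain allyl aryl ether would serve as its baseline. It reasoned that the methoxy group should push electron density onto C9 and should make that carbon a slightly better partner for C7. The benzofuran fusion should make the ring somewhat less aromatic, and the furan oxygen should also donate. The forecaster thought the carboxamide group could withdraw electrons from the ring but could also help the developing carbonyl. The forecaster concluded that the net effect would be a small lowering of the baseline. The forecaster reasoned that the loss of the aromatic ring would make the step endothermic. It expected a transition state later than in the aliphatic case. It expected C10-O5 to be strongly stretched from its normal length and C7-C9 to be slightly longer than C10-O5.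

Now we turn to the calculation. The origin of both energies and geometries is a neural network potential, OrbMol v2. To agree on terms: barriers count from the path's first minimum, in gas-phase electronic energy.

How high is the step? The calculation puts it at a 33.8 kcal/mol barrier. The blind forecast of 34.5 kcal/mol for the barrier was 0.7 kcal/mol too high. Next comes a 5.0 kcal/mol reaction energy from start to end of the path. The path started from one initial conformer.

How far has each bond changed at the saddle point? The bond orders are of Wiberg's kind, computed with GFN2-xTB. Around the ring we read a bond order of 1.17 for C4-C9 at the saddle, a bond order of 1.26 for C9-C3 and a bond order of 1.39 for O5-C4. In the allyl unit we read a bond order of 1.47 for C8-C10 and a bond order of 1.47 for C7-C8.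

Now the new bond, which shows a bond order of 0.33 for C7-C9, with C7-C9 measuring 2.19 Å in the transition structure. The guess of 2.30 Å for C7-C9 came out 0.11 Å too long. For comparison we have C7-C9 measuring 1.56 Å at the product end.

Last comes the bond that breaks, with a C10-O5 length of 1.44 Å at the start of the path. The optimised structure of the saddle region gives a bond order of 0.33 for C10-O5 at the saddle point, with C10-O5 at 2.07 Å in the transition state. The guess of 2.20 Å for C10-O5 came out 0.13 Å too long. The potential was fitted to ωB97M-V with def2-TZVPD. To agree with DFT on similar steps, the energy of the saddle point was lowered by three tenths of a kcal/mol. Not drawn is a hydrogen bond at the transition state and at the end, from a hydrogen on nitrogen to O5.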